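`C[C:3](C)(C)[N@H+:7](C(N)=O)[O-:8]`

What can be read off the structure before anything is computed? The starting point is `CC(C)(C)[N@@H+:7]([O-:8])[C:9](N)=O`. N7 carries a hydrogen and a formal positive charge, and it is bonded to three further heavy atoms: O8, which bears the formal negative charge, the carbonyl carbon C9, which also holds an amino group, and the central carbon of a tert-butyl group. That central carbon has the label C3 in the second drawing of the same molecule, `C[C:3](C)(C)[N@H+:7](C(N)=O)[O-:8]`. Two carbons stand on N7, and O8 stands on N7 as well. Which carbon can move across to the oxygen?

Each path answers with one of them. Path 1 is drawn as `CC(C)(C)[N@@H+:7]([O-:8])[C:9](N)=O>>CC(C)(C)[NH:7][O:8][C:9](N)=O`: C9-O8 forms and N7-C9 breaks. Path 2 is drawn as `C[C:3](C)(C)[N@H+:7](C(N)=O)[O-:8]>>C[C:3](C)(C)[O:8][NH:7]C(N)=O`: C3-O8 forms and C3-N7 breaks. Both products keep the nitrogen-oxygen bond, and they differ in which carbon now sits on the oxygen.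

What should one expect from the structures alone? The forecaster reasoned that the oxide oxygen would add to the electrophilic carbonyl carbon on path 1. It thought that the carbonyl would supply a low-lying acceptor orbital. On path 2 the forecaster argued that saturated, quaternary C3 would offer no acceptor orbital apart from the antibonding carbon-nitrogen one. The forecaster expected that a concerted shift of this tertiary alkyl group would have a much weaker bond-making interaction. The forecaster expected that path 1 would have the lower barrier, and it guessed a definite size for the gap.

Unless something else is named, an energy here is an electronic energy at ωB97M-V/def2-TZVP on geometries from B3LYP-D3(BJ)/def2-SVP in the gas phase, and a barrier is counted from the minimum at the reactant end of the path. On the order of the two barriers, the blind forecast that path 1 would have the lower barrier holds: the barrier in electronic energy above the minimum at the reactant end of the path at ωB97M-V/def2-TZVP//B3LYP-D3(BJ)/def2-SVP in the gas phase on path 1, 21.5 kcal/mol, is lower than that on path 2, 53.5 kcal/mol. The blind forecast of 12.0 kcal/mol for the gap by which path 1 would lie below the other, both barriers taken in electronic energy above the minimum at the reactant end of the path at ωB97M-V/def2-TZVP//B3LYP-D3(BJ)/def2-SVP in the gas phase, came out 20.0 kcal/mol too small.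

Barriers alone leave a question open: what do the two saddle points look like? By bond order is meant the Wiberg bond order in the IAO basis, by charge the IAO charge, at B3LYP-D3(BJ)/def2-SVP.

Start with the carbonyl carbon. The calculation finds lengths of 1.68 Å for C9-O8 and 1.56 Å for N7-C9 at the transition state of path 1. How do the two bonds stand against each other? At the transition state of path 1, N7-C9 is less advanced than C9-O8, and the transition state of path 1 is early.

Now the tert-butyl carbon. The optimised saddle point has lengths of 2.15 Å for C3-O8 and 2.09 Å for C3-N7 at the transition state of path 2. Is the balance the same there? At the transition state of path 2, C3-O8 is less advanced than C3-N7, and the transition state of path 2 is central.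

With both saddle points in view, what can be said of the rivals? Path 1 is favoured over path 2, of the paths computed, and the barrier in electronic energy above the minimum at the reactant end of the path at ωB97M-V/def2-TZVP//B3LYP-D3(BJ)/def2-SVP in the gas phase of path 2 lies 32.0 kcal/mol above that of path 1. What of the products? The reaction energy in electronic energy between the minima at the two ends of the path at ωB97M-V/def2-TZVP//B3LYP-D3(BJ)/def2-SVP in the gas phase on path 1, -21.2 kcal/mol, is lower than that on path 2, -19.4 kcal/mol.

A second set of barriers can stand beside these. Path 1 has a barrier on path 1 of 24.0 kcal/mol in electronic energy above the minimum at the reactant end of the path at B3LYP-D3(BJ)/def2-SVP in the gas phase. Path 2 has a barrier on path 2 of 53.1 kcal/mol in electronic energy above the minimum at the reactant end of the path at B3LYP-D3(BJ)/def2-SVP in the gas phase.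

Last come the charges at the two saddle points, atom by atom. What charge sits on the nitrogen? The charge on N7 at the transition state of path 2, -0.16 e, is more negative than that at the transition state of path 1, -0.01 e. And on the oxygen that takes up the moving carbon? The charge on O8 at the transition state of path 1, -0.50 e, is more positive than that at the transition state of path 2, -0.64 e. Does the charge on O8 go along with the barrier here? In this pair the lower barrier in electronic energy above the minimum at the reactant end of the path at ωB97M-V/def2-TZVP//B3LYP-D3(BJ)/def2-SVP in the gas phase goes with the less negative charge on O8 at the transition state.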